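`c1ccc([N+:5](=[CH2:8])[O-:3])cc1.C[C:6]1=[CH:7]C1`

A phenyl ring stands on N5 and a methyl group on C6 in the reaction as drawn, `c1ccc([N+:5](=[CH2:8])[O-:3])cc1.C[C:6]1=[CH:7]C1>>C[C@:6]12C[C@H:7]1[O:3][N:5](c1ccccc1)[CH2:8]2`. The step drawn here, read from left to right, is a 1,3-dipolar cycloaddition of a nitrone to an alkene. The ring that holds the reacting double bond sits under the dipole's middle atom, and the group on that ring's reacting carbon points away from that atom. On the left, N5 of the nitrone is bonded to O3, to C8 and to the phenyl ring. N5 bears a formal positive charge and O3 a formal negative charge, and C8 is a methylene end, double-bonded to N5. The second molecule is methylcyclopropene, a three-membered carbon ring with one double bond. C6 and C7 are the two carbons of that double bond: C6 bears the methyl group, C7 bears one hydrogen, and the third ring carbon is a methylene group bonded to both. On the right stands one neutral bicyclic molecule. Its five-membered ring contains one oxygen, one nitrogen and three carbons, and it shares one edge with a three-membered carbon ring. Two bonds form: C8-C6 and O3-C7. C8-N5 drops to a single bond. C6-C7 also drops to a single bond, and it is the edge shared by the two rings. C6 carries four carbon neighbours: the methyl carbon, C7, C8 and the third ring carbon. C7 carries O3, C6, that same ring carbon and its hydrogen. The energies are electronic, in the gas phase; reaction energies are differences between the separate, relaxed molecules of the two sides; only the level of the energy changes: the geometries are those of B3LYP-D3(BJ)/def2-SVP. This step's reaction energy is -51.1 kcal/mol at B3LYP/def2-SVP and -58.3 kcal/mol at B3LYP-D3(BJ)/def2-SVP: the reaction energy shifts by -7.2 kcal/mol. Over 482 counted steps of this class, the median shift is -7.4 kcal/mol and eight of ten fall between -9.0 kcal/mol and -6.1 kcal/mol; not among those counted, this step lies inside that span. For a further step of this class, the estimate of the reaction energy at B3LYP-D3(BJ)/def2-SVP is the value at B3LYP/def2-SVP less 7.4 kcal/mol, with a margin of 1.6 kcal/mol, as far as that span reaches from the median; it is the shift's spread that the margin measures: how near either level comes to the true value is another matter. For this step the rule yields -51.1 kcal/mol less 7.4 kcal/mol, that is -58.5 kcal/mol; the value computed at B3LYP-D3(BJ)/def2-SVP is -58.3 kcal/mol; 0.2 kcal/mol apart, inside the margin.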